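In `CC(=O)[N-:8][N+:3](C)=[CH2:5]` an acetyl group sits on the anionic N8 and a methyl group on the cationic N3, whose other neighbour is the methylene carbon C5. In `CCOC[C:7]#[CH:4]` an ethoxymethyl group sits on C7, and C4 carries a hydrogen. The step as drawn is `CC(=O)[N-:8][N+:3](C)=[CH2:5].CCOC[C:7]#[CH:4]>>CCOC[C:7]1=[CH:4][N:8](C(C)=O)[N:3](C)[CH2:5]1`.

As drawn, from left to right, this step is a 1,3-dipolar cycloaddition of an azomethine imine to an alkyne.

Which bonds change? Two bonds form, C5-C7 and N8-C4, and C5-N3 drops to a single bond. A double bond remains between C7 and C4. The product is a five-membered ring.

How high should the climb be, and how much energy should the step release? The forecaster reasoned that the acetyl group would draw the negative charge of N8 into its carbonyl and so raise the barrier. The forecaster judged the alkyne a poor partner with no activating group. The forecaster reasoned that two new sigma bonds would replace a pi bond of the alkyne and the pi system of the dipole. It argued that the ring alkene would be comparatively stable.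

What does the saddle point cost? For the energies that come next, unless something else is named, barriers are counted from the separated molecules and given in electronic energy, in the gas phase, at ωB97M-V/def2-TZVP//B3LYP-D3(BJ)/def2-SVP. The calculation arrives at a barrier that comes to 13.1 kcal/mol in electronic energy above the separated molecules at ωB97M-V/def2-TZVP//B3LYP-D3(BJ)/def2-SVP in the gas phase. The blind forecast of 16.0 kcal/mol for the barrier in electronic energy above the separated molecules at ωB97M-V/def2-TZVP//B3LYP-D3(BJ)/def2-SVP in the gas phase was 2.9 kcal/mol too high.

Does that figure depend on the kind of energy? Zero-point energy is the vibrational energy that a molecule keeps even in its lowest state. With that term included, the saddle point stands at a barrier that comes to 14.1 kcal/mol in electronic energy with zero-point energy above the separated molecules at ωB97M-V/def2-TZVP//B3LYP-D3(BJ)/def2-SVP in the gas phase. Next in line comes a barrier that comes to 13.7 kcal/mol in enthalpy above the separated molecules at ωB97M-V/def2-TZVP//B3LYP-D3(BJ)/def2-SVP in the gas phase. At B3LYP-D3(BJ)/def2-SVP in the gas phase, enthalpy in place of electronic energy moves the barrier, counted from the separated molecules, by 0.6 kcal/mol: the two values count as about the same.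

What happens in free energy? The first entry is a barrier that comes to 26.6 kcal/mol in free energy (harmonic, 1 atm) above the separated molecules at ωB97M-V/def2-TZVP//B3LYP-D3(BJ)/def2-SVP in the gas phase. The treatment of the low modes brings a barrier that comes to 27.5 kcal/mol in free energy (low modes after Grimme, 1 atm) above the separated molecules at ωB97M-V/def2-TZVP//B3LYP-D3(BJ)/def2-SVP in the gas phase. The standard state is the remaining choice, and harmonic modes give a barrier that comes to 24.7 kcal/mol in free energy (harmonic, 1 M) above the separated molecules at ωB97M-V/def2-TZVP//B3LYP-D3(BJ)/def2-SVP in the gas phase. With the low modes treated as before, the figure is a barrier that comes to 25.6 kcal/mol in free energy (low modes after Grimme, 1 M) above the separated molecules at ωB97M-V/def2-TZVP//B3LYP-D3(BJ)/def2-SVP in the gas phase. At B3LYP-D3(BJ)/def2-SVP in the gas phase, free energy (low modes after Grimme, 1 M) in place of electronic energy raises the barrier, counted from the separated molecules, by 12.5 kcal/mol.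

Where does the step lead? The path ends with a -60.3 kcal/mol reaction energy in electronic energy between the minima at the two ends of the path at ωB97M-V/def2-TZVP//B3LYP-D3(BJ)/def2-SVP in the gas phase. The same minima show a -60.7 kcal/mol reaction energy in electronic energy between the minima at the two ends of the path at B3LYP-D3(BJ)/def2-SVP in the gas phase. The separated molecules show a -65.0 kcal/mol reaction energy in electronic energy between the separate, relaxed molecules of the two sides at ωB97M-V/def2-TZVP//B3LYP-D3(BJ)/def2-SVP in the gas phase. The blind forecast of -50.0 kcal/mol for the reaction energy in electronic energy between the separate, relaxed molecules of the two sides at ωB97M-V/def2-TZVP//B3LYP-D3(BJ)/def2-SVP in the gas phase was 15.0 kcal/mol too high.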